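`C/[CH:2]=[CH:4]\O.C=[C:3](C)[NH:8]N`

On C4 sits a hydroxyl group and on C2 a methyl group, at the two ends of one carbon-carbon double bond; on C3 of the other molecule sit a methyl group, a methylene end and N8, which bears one hydrogen and a terminal amino group: `C/[CH:2]=[CH:4]\O.C=[C:3](C)[NH:8]N>>C=[C:3](C)[C@@H:4](O)[C@@H:2](C)[NH:8]N`. In this step a carbon-carbon bond forms, a carbon-nitrogen bond forms, a carbon-nitrogen bond breaks and a carbon-carbon double bond becomes a single bond; the steps of its class, steps that start from two molecules, taken from a public data set and computed anew, all share this pattern of bonds between the same elements. In the steps of one class the same bonds change and the same ones share an atom; the members have at most 10 non-hydrogen atoms.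

What are the two molecules? The first is a three-carbon enol whose double bond joins C2 and C4, each with one hydrogen. The second is a propene with a hydrazine group on its central carbon, C3.

Which bonds change? C3-C4 forms, joining the central carbon of the propene to the carbon with the hydroxyl group. N8-C2 forms and N8-C3 breaks, which moves the hydrazine group from C3 to the carbon with the methyl group. C4-C2 drops to a single bond.

What do the reacting atoms make at the saddle point? C3, C4, C2 and N8 form a ring of four atoms there.

What is new in the product? C3 now bears C4 in place of N8, C4 bears C3 beside its hydroxyl group, and C2 bears N8 beside its methyl group. C4 and C2 are both drawn as stereocentres.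

Counted from the separated molecules: electronic energies, gas phase, geometries from B3LYP-D3(BJ)/def2-SVP throughout.

At B3LYP/def2-SVP this step's barrier is 73.1 kcal/mol, at B3LYP-D3(BJ)/def2-SVP 64.6 kcal/mol: a move by -8.5 kcal/mol.

That move has a median of -7.1 kcal/mol in its class (217 steps computed alike) and runs from -9.3 kcal/mol to -5.9 kcal/mol in eight of ten: this step lies inside that span.

Take the barrier at B3LYP/def2-SVP of a next step computed alike and add the median of its class; the barrier at B3LYP-D3(BJ)/def2-SVP should lie within 2.2 kcal/mol of that: in the class itself that held for eight of ten or more of the steps.

This step's own barriers, 73.1 kcal/mol at B3LYP/def2-SVP and 64.6 kcal/mol at B3LYP-D3(BJ)/def2-SVP, differ by 8.5 kcal/mol; once the median is added the distance is 1.4 kcal/mol (the sum: 66.0 kcal/mol): within the allowance.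

This step is one of the 217 steps counted.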